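Ethene adds to a four-membered ring ketone that also bears an imine and an exocyclic methylene group: `[H]/N=[C:4]1/C(=C)C[C:2]1=O.[CH2:7]=[CH2:3]>>[H]/N=[C:4]1/C(=C)C[C:2](=O)[CH2:3][CH2:7]1`. How high is the barrier, and which of the two new carbon-carbon bonds is further along at the transition state? The convention for the answer is this: energies are given in electronic energy at B3LYP-D3/TZVP in the gas phase, unless something else is named, and a barrier is counted from the separate reactants, each as the data set optimised it on its own. The energies are the RGD1 data set's own, at B3LYP-D3/TZVP; the set assigned the saddle point to this reaction with a trained classifier and reports no path followed from it at a DFT level; bond orders and charges are ours, at B3LYP-D3(BJ)/def2-SVP on the data set's geometries.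

The solution begins with the drawn structures. In the reactant `[H]/N=[C:4]1/C(=C)C[C:2]1=O`, the carbonyl carbon C2 and the imine carbon C4 are neighbours in a ring of four atoms. In the product `[H]/N=[C:4]1/C(=C)C[C:2](=O)[CH2:3][CH2:7]1`, the two carbons of ethene stand between them, C3 on C2 and C7 on C4, and the ring counts six atoms. So ethene has been inserted into a ring bond. Two bonds are new: C3-C2 forms, and C7-C4 forms. One is given up: C2-C4 breaks. The ethene bond C3-C7 drops to a single bond. The four reacting atoms C2, C3, C7 and C4 form a ring of four atoms at the transition state.

Three questions remain open. How far has each of the changing bonds come at the saddle point? Do the two new bonds stand at the same stage there? And what does it cost to exchange one ring bond for two new ones in this arrangement?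

On the terms used: by bond order is meant the Wiberg bond order in the IAO basis, by charge the IAO charge, at B3LYP-D3(BJ)/def2-SVP on the data set's geometries. For the two new bonds, the calculation gives a C3-C2 bond order of 0.52 at the transition state and a C7-C4 bond order of 0.23. The distances tell of the same two contacts: C3-C2 at the transition state, 1.85 Å, is shorter than C7-C4, 2.25 Å. Expressed as shares of the change between reactant and product, C3-C2 has made 53% of its change in bond order at the transition state, and C7-C4 has made 23% of its change in bond order. The question of the two ends is thereby answered: at the transition state, C7-C4 is less advanced than C3-C2.

What of the ring bond that is given up, and of ethene itself? The calculation gives a C2-C4 bond order of 0.48 at the transition state, and for the ethene unit a C3-C7 bond order of 1.30. Where the saddle point lies between the two sides is judged over all three bonds: the three forming and breaking bonds have made 42% of their change in bond order on average, and the saddle point is central.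

Now the energies. For the climb, the calculation gives a 49.4 kcal/mol barrier in electronic energy at B3LYP-D3/TZVP in the gas phase (above the separate reactants, each as the data set optimised it on its own). Between the two sides it gives a reaction energy of -48.5 kcal/mol in electronic energy at B3LYP-D3/TZVP in the gas phase (between the molecules of the two sides, each as the data set optimised it on its own). For the back reaction, the extrusion of ethene from the six-membered ring, it gives a 97.9 kcal/mol reverse barrier in electronic energy at B3LYP-D3/TZVP in the gas phase (above the product as the data set optimised it on its own).

In short: a barrier of 49.4 kcal/mol in electronic energy at B3LYP-D3/TZVP in the gas phase (above the separate reactants, each as the data set optimised it on its own); C3-C2 further along than C7-C4 at the transition state.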